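`C=[CH:3][C:4](=O)[O:5][C:6](N)=O`

The bonds of this step change in a ring of four atoms at the saddle point, C3, C4, O5 and C6, and the reaction as drawn is `C=[CH:3][C:4](=O)[O:5][C:6](N)=O>>C=[CH:3][C:6](N)=O.O=[C:4]=[O:5]`. The steps classed with this one are steps that start from one molecule, taken from two public data sets and computed anew; they share one pattern of bonds with it: a carbon-carbon bond forms, a carbon-carbon bond breaks, a carbon-oxygen bond breaks and a carbon-oxygen single bond becomes a double bond. In the steps of one class the same bonds change and the same ones share an atom; the members have at most 10 non-hydrogen atoms. The reactant is a single open-chain molecule in which O5 bridges two carbonyl carbons, C4 and C6. On one side of O5 stands an acryloyl unit: C4 carries a doubly bonded oxygen and C3, and C3 carries one hydrogen and a double bond to a terminal methylene carbon. On the other side stands a carbamoyl unit: C6 carries a doubly bonded oxygen and an amino group whose nitrogen bears two hydrogens. In the reactant, C3 and C6 are joined only through C4 and O5. Four changes make up the step. The new bond C6-C3 forms between the vinyl carbon and the carbamoyl carbon. C4-C3 breaks. C6-O5 breaks. C4-O5 rises to a double bond. Two molecules leave the step: acrylamide, `C=[CH:3][C:6](N)=O`, in which C6 now bears the vinyl group, and carbon dioxide, `O=[C:4]=[O:5]`, in which C4 now bears two doubly bonded oxygens, one of them O5. One level throughout, B3LYP-D3(BJ)/def2-SVP, gas phase, geometries and harmonic frequencies included; in this class one molecule passes through the saddle point; each barrier is taken from the minimum at the reactant end of the path. Zero-point energy is what a molecule's vibrations keep at absolute zero; a barrier takes in its change from starting point to saddle point. This step has an electronic barrier of 65.3 kcal/mol; with zero-point energy it stands at 63.2 kcal/mol: a correction of -2.1 kcal/mol. The class is counted over 101 steps: their median correction is -3.2 kcal/mol, and four in five of them fall between -4.4 kcal/mol and -2.2 kcal/mol; the step told here lies over that range. Taking 3.2 kcal/mol off the electronic barrier of each of these steps gave the one with zero-point energy to within 1.2 kcal/mol in at least four cases in five: the margin to keep. For this step the median correction gives 62.1 kcal/mol, the computed barrier 63.2 kcal/mol: a gap of 1.1 kcal/mol, inside the margin; the margin is the longer of that range's two sides from the median, so a step beyond the end nearer the median can still lie inside it.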